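`O[CH:3]=[O:2].C[C:4](N)=[CH2:9]`

The ring of atoms in which the bonds change has four members at the saddle point, C3, O2, C4 and C9, and the reaction that brings them into it is `O[CH:3]=[O:2].C[C:4](N)=[CH2:9]>>C[C@:4]1(N)[O:2][C@H:3](O)[CH2:9]1`. In this step a carbon-carbon bond forms, a carbon-oxygen bond forms, a carbon-carbon double bond becomes a single bond and a carbon-oxygen double bond becomes a single bond; the steps of its class, steps that start from two molecules, taken from a public data set and computed anew, all share this pattern of bonds between the same elements. Membership goes by the changing bonds and by which of them share an atom, not by what else the molecules bear; the largest member has 10 non-hydrogen atoms.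

One molecule is formic acid, `[O:2]=[CH:3]O`. Its carbonyl carbon C3 bears a hydrogen and a hydroxyl group, and its carbonyl oxygen O2 is bonded to C3 alone. The other molecule is an enamine, `[CH2:9]=[C:4](C)N`, with a carbon-carbon double bond between C4 and C9. C4 bears a methyl group and an amino group, and C9 is a methylene end with two hydrogens. Two bonds form, each between an atom of one molecule and an atom of the other: C9-C3 forms, joining the methylene end to the carbonyl carbon, and C4-O2 forms, joining the carbonyl oxygen to the carbon that bears the amino group. C4-C9 drops to a single bond, and C3-O2 drops to a single bond. The product `C[C@@:4]1(N)[CH2:9][C@@H:3](O)[O:2]1` is an oxetane, and its new ring holds three carbons and one oxygen. C3 now bears a hydrogen, a hydroxyl group, O2 and C9. C4 bears a methyl group, an amino group, O2 and C9. C9 is the methylene between them. C3 and C4 are each drawn as stereocentres.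

Both barriers count from the separated molecules, at B3LYP-D3(BJ)/def2-SVP, with geometries and harmonic frequencies of that level, as ideal gases at 298.15 K and 1 atm each; in this class two molecules meet at the saddle point. To reach a free energy of activation the electronic barrier is corrected for zero-point energy, for thermal enthalpy and, through minus the temperature times its change, for entropy. This step's barrier: 36.7 kcal/mol in electronic energy, 50.2 kcal/mol in free energy; the correction is +13.5 kcal/mol. +13.4 kcal/mol is the entropy term by itself: where two molecules moved and turned freely, one unit does so at the saddle point, and the rest has become vibration. 181 steps of the class are counted: their median correction is +13.7 kcal/mol, and four of five run from +12.1 kcal/mol to +15.3 kcal/mol; this step's correction lies inside that range. For a further step of the class: its electronic barrier plus 13.7 kcal/mol, margin 1.6 kcal/mol: enough in at least four of five counted steps. Tried on this step: 36.7 kcal/mol and 13.7 kcal/mol add up to 50.4 kcal/mol; the calculation gives 50.2 kcal/mol: 0.2 kcal/mol off, inside the margin.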